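`CC(C)(C)[N:2]=[N+:1]=[N-:8].c1coc([C:4]#[CH:7])n1>>CC(C)(C)[n:2]1[n:1][n:8][c:4](-c2ncco2)[cH:7]1`

`C[N:2]=[N+:1]=[N-:8].c1coc([C:4]#[CH:7])n1>>C[n:2]1[n:1][n:8][c:4](-c2ncco2)[cH:7]1`

Taken from left to right as drawn, the one reaction is a 1,3-dipolar cycloaddition of an azide to an alkyne and so is the other.

In the tert-butyl member and the methyl member alike, the left-hand side pairs an azide with the same terminal alkyne, and the right-hand side is one molecule. The alkyne has a triple bond C7-C4, with a hydrogen on C7 and an oxazole ring on C4. The azide is a chain of three nitrogens, N2, N1 and N8, drawn with a positive formal charge on N1 and a negative one on N8. On the right-hand side, these five atoms make up one five-membered triazole ring, running N2, N1, N8, C4, C7, and the formal charges are gone. Two bonds form in each reaction, N2-C7 and N8-C4. No pair of atoms bonded on the left-hand side is parted on the right-hand side, but the triple bond between C7 and C4 is gone. The one group changed is the group on N2: tert-butyl in the tert-butyl member, methyl in the methyl member. On the left-hand side, it stands on N2, the end of the azide chain. On the right-hand side, it stands on that same atom, now a ring nitrogen bonded to N1 and C7, and so it sits directly on an atom that gains a new bond.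

Structures are not part of the comparison: reactants and products are the gas-phase ones in both media; only the medium changes; the reaction energies stay electronic and at B3LYP-D3(BJ)/def2-SVP; both reaction energies are defined alike: the difference between the separate, relaxed molecules of the two sides, with the left-hand side subtracted; lower means further towards the negative; at 1.0 kcal/mol or less apart, two reaction energies are too close to call.

The tert-butyl member's reaction energy in the gas phase amounts to -77.4 kcal/mol, the methyl member's to -78.3 kcal/mol; neither is named as the lower, since 0.9 kcal/mol is too close to call.

The tert-butyl member has a reaction energy of -78.1 kcal/mol in a conductor-like polarizable continuum model of toluene, the methyl member one of -79.2 kcal/mol; the two differ by 1.1 kcal/mol, with the methyl member the lower.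

The methyl member's reaction energy less the tert-butyl member's equals the energy of an exchange on paper, in which the methyl member's reaction runs forwards and the tert-butyl member's backwards.

The shifts from the gas phase to the conductor-like model of toluene are -0.7 kcal/mol (the tert-butyl member) and -0.9 kcal/mol (the methyl member); with its sign, the difference is -0.9 kcal/mol before and -1.1 kcal/mol after the change, 0.2 kcal/mol apart.

For 420 pairs from 327 reactions of the class, the median sizes are 0.6 kcal/mol for the shift of a reaction energy and 0.2 kcal/mol for the change of a difference; in eight pairs out of ten the change stays at 0.6 kcal/mol or less; of 264 pairs with a lower member in the gas phase, that member is still the lower in the conductor-like model of toluene in 237, the other one in none, and the call is too close in 27; this pair was itself counted.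

For one more pair from the class, the difference in the gas phase serves as the estimate in the conductor-like model of toluene, to within 0.6 kcal/mol eight times out of ten; the lower member stays the lower in 237 of 264 pairs that can be ranked; one reaction energy alone shifts by 0.6 kcal/mol in the median, at least double the 0.2 kcal/mol of a difference; what is measured is the change of medium, not the error of the continuum model.

Carried over unchanged, this pair's difference would be off by 0.2 kcal/mol, within the 0.6 kcal/mol allowed; in the gas phase no lower member can be named, while in the conductor-like model of toluene the methyl member lies lower.

How often such an estimate holds was counted on some computed cases of the class; for further cases it may hold less often.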